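`C=C[C:8]#[N+:5][O-:2].O=C1C=CC(=O)N1C[CH:9]=[CH2:7]>>C=C[C:8]1=[N:5][O:2][CH2:7][C@H:9]1CN1C(=O)C=CC1=O`

`[CH:8]#[N+:5][O-:2].O=C1C=CC(=O)N1C[CH:9]=[CH2:7]>>O=C1C=CC(=O)N1C[C@H:9]1[CH:8]=[N:5][O:2][CH2:7]1`

The two reactions shown share their class: either one, taken from left to right as drawn, is a 1,3-dipolar cycloaddition of a nitrile oxide to an alkene.

One group separates the two reactions: the vinyl member has a vinyl group on C8 where the hydrogen member has a hydrogen atom. On the left-hand side of each reaction stand two separate molecules. One is the nitrile oxide, a chain of C8, N5 and O2 with a triple bond C8-N5, a formal positive charge on N5 and a formal negative charge on O2. The other is the same molecule in both members: a maleimide ring whose nitrogen carries an allyl chain, and the chain ends in the double bond C9-C7, with C7 as the terminal carbon. On the right-hand side of each reaction stands one molecule, in which those two are joined through a new ring of five atoms: C8, N5, O2, C7 and C9. Two bonds are new there: C8-C9 forms between the nitrile oxide carbon and the inner alkene carbon, and O2-C7 forms between the oxygen and the terminal carbon. C8-N5 drops to a double bond, C9-C7 drops to a single bond, and the formal charges on N5 and O2 are gone. The changed group sits directly on C8, one of the atoms whose bonds change, on both sides of each reaction: on the left it is bonded to the nitrile oxide carbon, and on the right to the ring carbon that carries the double bond to N5 and the new bond to C9.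

Structures are not part of the comparison: reactants and products are the gas-phase ones in both media; for both members the reaction energy is taken between the separate, relaxed molecules of the two sides, right-hand side less left-hand side; two reaction energies within 1.0 kcal/mol of each other are too close to call; otherwise the more negative one is named as the lower; the reaction energies compared are electronic ones, from the single level B3LYP-D3(BJ)/def2-SVP.

The vinyl member has a reaction energy of -46.4 kcal/mol in the gas phase, the hydrogen member one of -45.3 kcal/mol; the difference comes to 1.1 kcal/mol, and the lower value belongs to the vinyl member.

In a conductor-like polarizable continuum model of toluene, -46.1 kcal/mol is computed as the reaction energy of the vinyl member, -44.7 kcal/mol as that of the hydrogen member: a difference of 1.4 kcal/mol, and the vinyl member lies lower.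

On paper, the hydrogen member's reaction forwards and the vinyl member's backwards add up to an exchange, whose energy is the hydrogen member's reaction energy less the vinyl member's.

From the gas phase to the conductor-like model of toluene, +0.3 kcal/mol is the shift of the vinyl member's reaction energy and +0.6 kcal/mol that of the hydrogen member's; with its sign, the difference is +1.1 kcal/mol before and +1.4 kcal/mol after the change, 0.3 kcal/mol apart.

From 961 reactions of this class 865 pairs were formed and counted: a pair's difference changes by a median of 0.3 kcal/mol, against 0.4 kcal/mol for a reaction energy alone, both as sizes; in eight pairs out of ten the change is 0.7 kcal/mol or less; a lower member is named in the gas phase in 624 pairs; in the conductor-like model of toluene that member stays lower in 589, gives way in none, and the call is too close in 35; this pair was itself counted.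

In the case of one more pair from this class, no correction is applied: the difference in the gas phase is taken over in the conductor-like model of toluene, and eight times out of ten that misses by 0.7 kcal/mol or less; in 589 of the 624 ranked pairs the lower member stays the same; for a single reaction energy the median shift is 0.4 kcal/mol, above the difference's 0.3 kcal/mol yet under two times that; whether the continuum model is right in itself, these counts do not say.

In this pair the difference changes by 0.3 kcal/mol, within the rule's 0.7 kcal/mol; the vinyl member stays the lower member, in the gas phase and in the conductor-like model of toluene.

How often such an estimate holds was counted on some computed cases of the class; for further cases it may hold less often.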